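Which groups sit on the atoms that react? The reaction as drawn is `CC(C)C[C:10]1=[C:9](Cl)[C:3](=[O:8])[C:6](=[O:2])[O:5]1>>CC(C)C[C:10]([C:9](Cl)=[C:3]=[O:8])=[O:5].[C-:6]#[O+:2]`. The five-membered ring of `CC(C)C[C:10]1=[C:9](Cl)[C:3](=[O:8])[C:6](=[O:2])[O:5]1` has O5 joined to C6 and to C10. C6 carries the carbonyl oxygen O2, and its neighbour C3 carries the carbonyl oxygen O8. C9 bears the chlorine and C10 bears the isobutyl group.

The step drawn here, read from left to right, is a loss of carbon monoxide from a furan-2,3-dione to an alpha-oxoketene.

What must change to get there? O5-C6 breaks and C6-C3 breaks, and C6 leaves with O2 as carbon monoxide. In the open chain `CC(C)C[C:10](=[O:5])[C:9](Cl)=[C:3]=[O:8]`, O5-C10 rises to a double bond, C3-C9 rises to a double bond, and C9-C10 drops to a single bond.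

How hard should that be? The forecaster reasoned that the two bonds at C6 were individually weak. It thought that forming the ketene would drive the fragmentation. The forecaster reasoned that two sigma bonds would break while only pi bonds and the triple bond of carbon monoxide would form. It expected the products to lie above the reactant in electronic energy, and it reasoned that the gain from releasing a small molecule would go uncounted there.

Before any number, what exactly is being counted? The level is ωB97M-V/def2-TZVP//B3LYP-D3(BJ)/def2-SVP in the gas phase and the energies are given in electronic energy, unless something else is named; a barrier is counted from the reactant at its lowest located minimum.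

How high is the saddle point? The calculation gives a barrier of 31.4 kcal/mol in electronic energy above the reactant at its lowest located minimum at ωB97M-V/def2-TZVP//B3LYP-D3(BJ)/def2-SVP in the gas phase. The blind forecast of 33.0 kcal/mol for the barrier in electronic energy above the reactant at its lowest located minimum at ωB97M-V/def2-TZVP//B3LYP-D3(BJ)/def2-SVP in the gas phase was 1.6 kcal/mol too high, which counts as a hit.

But is a bare electronic energy the quantity to quote? Zero-point energy is the vibrational energy that a molecule retains even in its lowest state. Including it, the step has a barrier of 28.6 kcal/mol in electronic energy with zero-point energy above the reactant at its lowest located minimum at ωB97M-V/def2-TZVP//B3LYP-D3(BJ)/def2-SVP in the gas phase. Next comes a barrier of 29.3 kcal/mol in enthalpy above the reactant at its lowest located minimum at ωB97M-V/def2-TZVP//B3LYP-D3(BJ)/def2-SVP in the gas phase. The harmonic treatment yields a barrier of 27.6 kcal/mol in free energy (harmonic, 1 atm) above the reactant at its lowest located minimum at ωB97M-V/def2-TZVP//B3LYP-D3(BJ)/def2-SVP in the gas phase. With the low modes treated separately, the step has a barrier of 27.8 kcal/mol in free energy (low modes after Grimme, 1 atm) above the reactant at its lowest located minimum at ωB97M-V/def2-TZVP//B3LYP-D3(BJ)/def2-SVP in the gas phase. Does the standard state matter? The two remaining values are a barrier of 27.6 kcal/mol in free energy (harmonic, 1 M) above the reactant at its lowest located minimum at ωB97M-V/def2-TZVP//B3LYP-D3(BJ)/def2-SVP in the gas phase and a barrier of 27.8 kcal/mol in free energy (low modes after Grimme, 1 M) above the reactant at its lowest located minimum at ωB97M-V/def2-TZVP//B3LYP-D3(BJ)/def2-SVP in the gas phase.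

What if the method changes while the geometries stay? With the saddle point and the minima on both sides kept as optimised at B3LYP-D3(BJ)/def2-SVP, the barrier in electronic energy above the reactant at its lowest located minimum in the gas phase comes to 31.3 kcal/mol at B3LYP-D3(BJ)/def2-SVP, 32.5 kcal/mol at M06-2X/def2-TZVP, 38.8 kcal/mol at PBE0-D3(BJ)/def2-SVP, 36.9 kcal/mol at PBE0-D3(BJ)/def2-TZVP and 31.4 kcal/mol at ωB97M-V/def2-TZVP. Against the geometry's own level, going from B3LYP-D3(BJ)/def2-SVP to M06-2X/def2-TZVP//B3LYP-D3(BJ)/def2-SVP, in electronic energy in the gas phase, raises the barrier, counted from the reactant at its lowest located minimum, by 1.2 kcal/mol. Likewise, going from B3LYP-D3(BJ)/def2-SVP to PBE0-D3(BJ)/def2-SVP//B3LYP-D3(BJ)/def2-SVP, in electronic energy in the gas phase, raises the barrier, counted from the reactant at its lowest located minimum, by 7.5 kcal/mol. Again, going from B3LYP-D3(BJ)/def2-SVP to PBE0-D3(BJ)/def2-TZVP//B3LYP-D3(BJ)/def2-SVP, in electronic energy in the gas phase, raises the barrier, counted from the reactant at its lowest located minimum, by 5.6 kcal/mol.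

What does a surrounding continuum do? Going from the gas phase to a conductor-like polarizable continuum model of toluene at B3LYP-D3(BJ)/def2-SVP, in electronic energy, raises the barrier, counted from the reactant at its lowest located minimum, by 1.9 kcal/mol, and going from the gas phase to the SMD (solvation model based on density) continuum model of toluene at B3LYP-D3(BJ)/def2-SVP, in electronic energy, raises the barrier, counted from the reactant at its lowest located minimum, by 3.2 kcal/mol. For the other medium, going from the gas phase to a conductor-like polarizable continuum model of acetonitrile at B3LYP-D3(BJ)/def2-SVP, in electronic energy, raises the barrier, counted from the reactant at its lowest located minimum, by 3.6 kcal/mol, and going from the gas phase to the SMD (solvation model based on density) continuum model of acetonitrile at B3LYP-D3(BJ)/def2-SVP, in electronic energy, raises the barrier, counted from the reactant at its lowest located minimum, by 5.2 kcal/mol.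

Where does the step lead? The path has a reaction energy in electronic energy between the minima at the two ends of the path at B3LYP-D3(BJ)/def2-SVP in the gas phase that comes to 22.3 kcal/mol. The step has a reaction energy in electronic energy between the minima at the two ends of the path at ωB97M-V/def2-TZVP//B3LYP-D3(BJ)/def2-SVP in the gas phase that comes to 16.9 kcal/mol. The fragments have a reaction energy in electronic energy between the separate, relaxed molecules of the two sides at ωB97M-V/def2-TZVP//B3LYP-D3(BJ)/def2-SVP in the gas phase that comes to 19.3 kcal/mol. The blind forecast of 4.0 kcal/mol for the reaction energy in electronic energy between the separate, relaxed molecules of the two sides at ωB97M-V/def2-TZVP//B3LYP-D3(BJ)/def2-SVP in the gas phase was 15.3 kcal/mol too low.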